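On seeing the structures, the forecaster thought that the trifluoromethyl group would pull electron density out of the ring double bond. The reaction as drawn is `C1CC1[N+:6](=[CH2:7])[O-:8].FC(F)(F)[C:9]1=[CH:5]CCC1>>FC(F)(F)[C@@:9]12CCC[C@@H:5]1[O:8][N:6](C1CC1)[CH2:7]2`. The step drawn here, read from left to right, is a 1,3-dipolar cycloaddition of a nitrone to an alkene. The ring that holds the reacting double bond sits under the dipole's middle atom, and the group on that ring's reacting carbon points away from that atom. Partner A is `[CH2:7]=[N+:6]([O-:8])C1CC1`, which bears N6, C7 and O8, and partner B is `FC(F)(F)[C:9]1=[CH:5]CCC1`, which bears C5 and C9. In partner A, N6 carries the cyclopropyl group and a formal positive charge, O8 carries a formal negative charge, and C7 is an unsubstituted methylene end joined to N6 by a double bond. In partner B, C9 carries the trifluoromethyl group and C5 carries the one hydrogen of the double bond. Two bonds form, C7-C9 and O8-C5. C7-N6 drops to a single bond, and C9-C5 drops to a single bond. In the product, C9 is bonded to four carbons: the carbon of the trifluoromethyl group, C7, C5 and a methylene carbon of the ring.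

The forecaster reasoned that partner B would act as the acceptor. It thought that partner A would be the richer partner, because the cyclopropyl group on N6 should be mildly donating. The acceptor lobe was expected to be larger on C5, so O8 should engage C5 tightly. The forecaster reasoned that C9 would keep C7 at a greater distance than C5 would keep O8, because C9 would be on its way to a quaternary carbon. Both distances were still expected to stay long at the saddle point, with each new bond only partly made. The forecaster concluded that the ring would already be well organised at that stage, and that the transition state should therefore sit centrally between reactants and product. For the height of the barrier, the open carbon C7 was expected to help. The forecaster judged that the trifluoromethyl group on the attacked carbon would raise the cost of bringing the partners together. It argued that the loss of planarity at C9 would add further cost. The forecaster concluded that the barrier would stand somewhat above that of the simplest cases.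

Turning to the calculation, here the level is ωB97M-V/def2-TZVP//B3LYP-D3(BJ)/def2-SVP in the gas phase, energies are told in electronic energy and a barrier is measured from the separated molecules, save where something else is named. The path runs in one stage. The frontier orbitals of the separated molecules offer the first numbers. Partner A has the HOMO of partner A at -6.1 eV at B3LYP-D3(BJ)/def2-SVP and the LUMO of partner A at -0.7 eV at B3LYP-D3(BJ)/def2-SVP. Partner B has the HOMO of partner B at -7.3 eV at B3LYP-D3(BJ)/def2-SVP and the LUMO of partner B at -0.4 eV at B3LYP-D3(BJ)/def2-SVP. Across the pair, the gap from the HOMO of partner B to the LUMO of partner A at B3LYP-D3(BJ)/def2-SVP, 6.6 eV, is larger than the gap from the HOMO of partner A to the LUMO of partner B at B3LYP-D3(BJ)/def2-SVP, 5.7 eV.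

Next come the geometries of the two new bonds. The carbon-carbon bond has a C7-C9 distance of 1.54 Å at the product end of the path and a C7-C9 distance of 2.15 Å at the transition state. The forecast of 2.30 Å for C7-C9 turned out 0.15 Å too long, which counts as a hit. The optimised structures give the carbon-oxygen bond an O8-C5 distance of 1.43 Å at the product end of the path and an O8-C5 distance of 2.06 Å at the transition state. The forecast of 2.12 Å for O8-C5 turned out 0.06 Å too long, which counts as a hit.

The bonding at the saddle point needs a scale, and the charges are IAO charges and the bond orders are of Wiberg's kind, in the IAO basis, at B3LYP-D3(BJ)/def2-SVP. The two new bonds stand at a bond order of 0.41 for C7-C9 at the transition state and a bond order of 0.39 for O8-C5. Beside them stand a bond order of 1.35 for C7-N6, a bond order of 1.39 for C9-C5 and a bond order of 1.20 for N6-O8. The methylene end of partner A shows a charge of -0.25 e on C7 at the reactant end of the path and a charge of -0.18 e on C7 at the transition state. Its oxygen shows a charge of -0.52 e on O8 at the reactant end of the path and a charge of -0.43 e on O8 at the transition state.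

How far have the new bonds come? C7-C9 has covered 42% of the way to its product bond order, and O8-C5 has covered 40% of the way to its product bond order. C7-C9 and O8-C5 are about equally far along at the transition state. On average the two forming bonds stand at 41% of their change in bond order at the transition state. The blind forecast that the transition state would be central holds: the transition state is central.

The energies remain. Over the whole step, the balance is a reaction energy of -39.6 kcal/mol between the separate, relaxed molecules of the two sides, in electronic energy at ωB97M-V/def2-TZVP//B3LYP-D3(BJ)/def2-SVP in the gas phase. Level after level on the same structures (the saddle point and the minima on both sides, from B3LYP-D3(BJ)/def2-SVP), the barrier in electronic energy above the separated molecules in the gas phase reads 7.0 kcal/mol at B3LYP-D3(BJ)/def2-SVP, 5.8 kcal/mol at PBE0-D3(BJ)/def2-SVP, 8.7 kcal/mol at ωB97X-D/def2-SVP, 14.8 kcal/mol at ωB97X-D/def2-TZVP and 12.8 kcal/mol at ωB97M-V/def2-TZVP. The blind forecast of 18.0 kcal/mol for the barrier in electronic energy above the separated molecules at ωB97M-V/def2-TZVP//B3LYP-D3(BJ)/def2-SVP in the gas phase turned out 5.2 kcal/mol too high.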